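One fluorine is the whole difference between these two reactions. The imine in the trifluoromethyl member is `C/N=C/CC(F)(F)F`; in the difluoromethyl member it is `C/N=C/CC(F)F`, with a hydrogen in place of that fluorine. Both imines meet the same nitrile oxide, `[O-:1][N+:2]#[C:5]C(F)(F)F`, which carries a trifluoromethyl group of its own on C5 and stays untouched between the two cases. Written out with atom labels, the trifluoromethyl case is `FC(F)(F)[C:5]#[N+:2][O-:1].C/[N:6]=[CH:3]/CC(F)(F)F>>C[N:6]1[C:5](C(F)(F)F)=[N:2][O:1][C@H:3]1CC(F)(F)F`, and the difluoromethyl case differs from it only at the end of the side chain.

Reading the drawing, O1 ends up on C3 and N6 ends up on C5, so two new bonds form, C5-N6 and O1-C3, and a ring of five atoms closes. N6-C3 drops to a single bond, and N2-C5 drops from a triple to a double bond. Where does the change sit? The altered group is on the methylene carbon attached to C3. It is not on a reacting atom, but it is on a neighbour of one: the methylene lies between it and C3, an atom that gains a bond. What does one fluorine at that position do to the barrier? And does it show up at the bond closing on C3, at the bond closing on C5, or at both?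

For the energies, the level is ωB97M-V/def2-TZVP//B3LYP-D3(BJ)/def2-SVP in the gas phase, the energies are given in electronic energy and a barrier is counted from the separated molecules, unless something else is named. In the calculation, from the trifluoromethyl member to the difluoromethyl member the barrier in electronic energy above the separated molecules at ωB97M-V/def2-TZVP//B3LYP-D3(BJ)/def2-SVP in the gas phase goes down by 1.4 kcal/mol, from 8.5 kcal/mol to 7.1 kcal/mol.

Next come the two transition states, and for how far bonds have moved, the bond orders are of Wiberg's kind, in the IAO basis, at B3LYP-D3(BJ)/def2-SVP. The changed group hangs off C3 through its methylene. The bond to ask about next is O1-C3, the one that closes on that carbon. How long is it at each saddle point? O1-C3 at the transition state of the trifluoromethyl member, 3.02 Å, is shorter than that bond at the transition state of the difluoromethyl member, 3.11 Å. Then comes the other new bond, C5-N6, made between the imine nitrogen and the carbon of the nitrile oxide. The trifluoromethyl member shows C5-N6 at 1.93 Å and O1-C3 at 3.02 Å at the transition state of the trifluoromethyl member, and the difluoromethyl member shows C5-N6 at 1.94 Å and O1-C3 at 3.11 Å at the transition state of the difluoromethyl member. The two members are about the same in the C5-N6 distance, the share of its change in bond order that C5-N6 has made and the share of its change in bond order that O1-C3 has made, all at the transition state.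

Which of the two new bonds has come further in each case? At the transition state of the trifluoromethyl member, C5-N6 is further along than O1-C3, and at the transition state of the difluoromethyl member, C5-N6 is further along than O1-C3. Where along the path do the saddle points sit? The transition state is early in both members. Where does the step end once the ring is shut? The reaction energy in electronic energy between the separate, relaxed molecules of the two sides at ωB97M-V/def2-TZVP//B3LYP-D3(BJ)/def2-SVP in the gas phase for the trifluoromethyl member, -49.5 kcal/mol, is higher than that for the difluoromethyl member, -50.6 kcal/mol.

The calculation that made the geometries has barriers of its own: the barrier in electronic energy above the separated molecules at B3LYP-D3(BJ)/def2-SVP in the gas phase for the trifluoromethyl member, 3.1 kcal/mol, is higher than that for the difluoromethyl member, 1.0 kcal/mol.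

Which way does the barrier go with the O1-C3 distance in this pair?

In this pair the lower barrier in electronic energy above the separated molecules at ωB97M-V/def2-TZVP//B3LYP-D3(BJ)/def2-SVP in the gas phase goes with the longer O1-C3 distance at the transition state.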